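Which bonds change when this sulfine meets the alkene that carries a thiophene ring?

Take the groups in the drawing, `CC(C)/[CH:3]=[S+:2]/[O-:9].c1csc([CH:7]=[CH2:8])c1>>CC(C)[C@@H:3]1[S:2][O:9][CH2:8][C@@H:7]1c1cccs1`, one reacting atom at a time. C3 of the sulfine carries an isopropyl group and one hydrogen, S2 stands between C3 and O9, and C7 of the alkene carries one hydrogen and the thiophene ring, joined through a ring carbon next to the ring sulfur, while C8 is a bare methylene end. The step drawn here, read from left to right, is a 1,3-dipolar cycloaddition of a sulfine (a thiocarbonyl oxide) to an alkene. This sulfine has two forms, and this step starts from the one with the larger group on carbon across from the oxygen; its barrier and reaction energy count from that form alone. In `CC(C)/[CH:3]=[S+:2]/[O-:9]`, C3 is double-bonded to S2, S2 bears a positive formal charge and O9 a negative one; in `[CH2:8]=[CH:7]c1cccs1`, C7 is double-bonded to C8. Two bonds form: C3-C7 joins the carbon bearing the isopropyl group to the carbon bearing the thiophene ring, and O9-C8 joins the oxygen to the methylene end. C3-S2 drops to a single bond, and C7-C8 drops to a single bond. Both formal charges are gone in the product `CC(C)[C@@H:3]1[S:2][O:9][CH2:8][C@@H:7]1c1cccs1`, a five-membered ring of C3, S2, O9, C8 and C7, in which C3 and C7 are stereocentres as drawn.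

Barriers are told in electronic energy, at B3LYP-D3(BJ)/def2-SVP; the geometries are those optimised in the gas phase, and a solvent model enters by single-point energies on them; every barrier is taken from the separated molecules. For this step the calculation gives a barrier of 6.2 kcal/mol in the gas phase and of 7.8 kcal/mol in a conductor-like polarizable continuum model of toluene; that makes a shift of +1.6 kcal/mol. Among the steps counted for the class, 492 in all, the same change of medium shifts the barrier by +1.3 kcal/mol in the median, and by +0.7 kcal/mol to +1.9 kcal/mol in eight of ten; this step, itself counted, lies within that span. Should a further step of the class come up, add 1.3 kcal/mol to its barrier in the gas phase to estimate the one in the conductor-like model of toluene; the margin that goes with the estimate is 0.6 kcal/mol (so far does the span reach from its median); the margin is as wide as the shift scatters in the class and says nothing of a model's accuracy. With this step's own numbers the rule reads 6.2 kcal/mol plus 1.3 kcal/mol, or 7.5 kcal/mol, beside 7.8 kcal/mol computed in the conductor-like model of toluene, a distance of 0.3 kcal/mol, inside the margin; the barrier in the gas phase, left as it is, lies 1.6 kcal/mol from the value computed in the conductor-like model of toluene. A basis as small as def2-SVP describes oxidised sulfur poorly. B3LYP-D3(BJ)/def2-SVP puts this step's gas-phase barrier too low: on the same geometries ωB97M-V/def2-TZVP gives 18.1 kcal/mol.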